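`C=C/[CH:5]=[N+:4](/C)[O-:9].C[C:3]1=[CH:1]C1`

The bonds to be made are C5-C1 and O9-C3, the two that form in `C=C/[CH:5]=[N+:4](/C)[O-:9].C[C:3]1=[CH:1]C1>>C=C[C@@H:5]1[N:4](C)[O:9][C@@:3]2(C)C[C@@H:1]12`. The step drawn here, read from left to right, is a 1,3-dipolar cycloaddition of a nitrone to an alkene. The ring that holds the reacting double bond sits under the dipole's middle atom, and the group on that ring's reacting carbon points away from that atom.

What gives way in exchange? Two double bonds: C5-N4 drops to a single bond, and C1-C3 drops to a single bond.

What do you find at the reacting atoms of the nitrone? C5 carries one hydrogen and a vinyl group. N4 carries a methyl group and the formal positive charge, and O9, bonded to N4 alone, carries the formal negative charge.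

And the partner? It is a carbon ring of three atoms. C1 and C3 are the two doubly bonded members, and a methylene group links them. C3 bears a methyl group, and C1 bears one hydrogen.

What stands on the right of the arrow? You see a ring of five atoms, running C5, N4, O9, C3, C1, which shares C1 and C3 with the three-membered ring. This product is drawn with zero formal charge on N4 and O9. The drawing fixes the configuration at C5, C1 and C3.

The zero of every barrier is the separated molecules; a solvent model enters by single points alone, on the geometries optimised in the gas phase; barriers are told in electronic energy, at B3LYP-D3(BJ)/def2-SVP. In the gas phase this step's barrier is 5.7 kcal/mol; in a conductor-like polarizable continuum model of acetonitrile it is 8.8 kcal/mol; the shift with the change of medium is +3.1 kcal/mol. Looking at all 489 counted steps of this class, a median shift of +3.0 kcal/mol is found, and a span of +1.6 kcal/mol to +4.4 kcal/mol for eight of ten; this step is not one of the counted; it lies within that span. For a further step that belongs to this class, the estimate of the barrier in the conductor-like model of acetonitrile is the value in the gas phase plus 3.0 kcal/mol, in most cases within 1.4 kcal/mol (so far does the span reach from its median); what the margin covers is the shift's spread among the counted steps, not a model's error. This step's barrier by the rule is 5.7 kcal/mol plus 3.0 kcal/mol, which is 8.7 kcal/mol; in the conductor-like model of acetonitrile the calculation finds 8.8 kcal/mol, a distance of 0.1 kcal/mol, inside the margin; had nothing been added, 3.1 kcal/mol would lie between the two.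

How often such an estimate holds was counted on some computed cases of the class; for further cases it may hold less often.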